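Start with what sits on the reacting atoms. `[CH2:9]=[N+:6]1CCC(=O)[N-:5]1` is a five-membered ring with a carbonyl group and two methylene groups in it. Its other two ring members are nitrogens, bonded to each other. N5 carries the formal negative charge and stands right next to the carbonyl carbon. N6 carries the formal positive charge, is bonded to a ring methylene group, and holds C9, a methylene carbon outside the ring, by a double bond. `[CH:3]#[C:8]c1ccccn1` is a pyridine with an alkyne on the ring carbon next to the ring nitrogen. C8 is the alkyne carbon bonded to the pyridine ring, and C3 is the terminal alkyne carbon, with one hydrogen on it.

The reaction as drawn is `O=C1CC[N+:6](=[CH2:9])[N-:5]1.c1ccc([C:8]#[CH:3])nc1>>O=C1CC[N:6]2[CH2:9][CH:3]=[C:8](c3ccccn3)[N:5]12`. As drawn, from left to right, this step is a 1,3-dipolar cycloaddition of an azomethine imine to an alkyne. Reading the labels across the arrow, C9 ends up joined to C3 and N5 to C8, so two bonds form: C9-C3 and N5-C8. C9-N6 drops to a single bond. C3-C8, drawn as a triple bond on the left, is drawn as a double bond on the right. The atoms N5, N6, C9, C3 and C8 make up the new ring, and the pyridine ring stays on C8 while the carbonyl group stays next to N5.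

For the numbers from here on, unless something else is named, an energy here is an electronic energy at B3LYP-D3(BJ)/def2-SVP in the gas phase and a barrier is counted from the complex of the two partners. Also, bond orders are Wiberg bond orders in the IAO basis.

Where on the path does the transition state lie? 27% of the stretch of the path in which the bonds change lies before the transition state. The atoms to watch at the transition state are C9 and C3, then N5 and C8. 27% into the stretch of the path in which the bonds change, the electronic energy at B3LYP-D3(BJ)/def2-SVP in the gas phase stands at 11.9 kcal/mol above the complex of the two partners; C9-C3 is 2.07 Å long (bond order 0.40), N5-C8 is 2.58 Å long (0.16). How high is that climb? The calculation puts it at an 11.9 kcal/mol barrier in electronic energy above the complex of the two partners at B3LYP-D3(BJ)/def2-SVP in the gas phase. A second figure for the same climb is a 16.3 kcal/mol barrier in electronic energy above the complex of the two partners at ωB97M-V/def2-TZVP//B3LYP-D3(BJ)/def2-SVP in the gas phase.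

How far have the two forming bonds come at the transition state? At the transition state the two forming bonds stand, on average, at 27% of their change in bond order; under 40% counts as early and over 60% as late, so it is early; the per cent of the stretch measures something else, the place on the way. Which of the two, C9-C3 or N5-C8, has come further there? C9-C3 is further along than N5-C8 at the transition state.

Do the two bonds change together, or one after the other? Along the path C9-C3 changes before N5-C8. C9-C3 reaches half of its change at 32% of the stretch of the path in which the bonds change, and N5-C8 reaches half of its change at 70% of that stretch. The path runs in one stage.

The pairs to look at next are again C9 with C3 and N5 with C8. 77% into the stretch of the path in which the bonds change, the electronic energy at B3LYP-D3(BJ)/def2-SVP in the gas phase stands at 12.2 kcal/mol below the complex of the two partners; C9-C3 is 1.55 Å long (bond order 0.95), N5-C8 is 1.89 Å long (0.65). The point at 77% of that stretch is not the path's end: its energy stands 34.3 kcal/mol above the minimum at the product end of the path. For the whole step the calculation gives a reaction energy of -46.5 kcal/mol in electronic energy between the minima at the two ends of the path at B3LYP-D3(BJ)/def2-SVP in the gas phase.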